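What has happened to the bonds of the ring by the time this step reaches its saddle point? I start from the drawing: `c1n[cH:3][n:6][n:2][cH:1]1.CCO[C:4]#[CH:9]>>CCO[c:4]1[cH:3]nc[cH:1][cH:9]1.[N:2]#[N:6]`. Partner A is `c1[cH:1][n:2][n:6][cH:3]n1`, which bears C1, N2, C3 and N6, and partner B is `[CH:9]#[C:4]OCC`, which bears C4 and C9. The step drawn here, read from left to right, is a Diels-Alder reaction of a triazine or pyridazine with an alkyne in which dinitrogen leaves in the same kinetic step. From the saddle point the path followed at this level leads down to the aromatic ring and dinitrogen and passes the bicyclic adduct's geometry without stopping at a minimum.

I read the ring next. Partner A has six ring atoms, and N2 is bonded to N6. C1 sits next to N2, and C3 sits next to N6. Both of these carbons carry a hydrogen. Partner B has a carbon-carbon triple bond: C9 carries a hydrogen, and C4 carries the ethoxy group. C9 meets C1, and C4 meets C3. Two bonds must form: C1-C9 and C3-C4. Two bonds must break: C1-N2 and N6-C3. The ethoxy group ends up on a new six-membered ring, and N2 and N6 leave as dinitrogen.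

Three questions stand open. Do the two new bonds keep pace with each other? Do the two old ones? Which partner gives electrons?

I go to the saddle point. The optimised structure has lengths of 2.19 Å for C1-C9 and 2.19 Å for C3-C4 and 1.38 Å for C1-N2 and 1.38 Å for N6-C3 at the transition state. The ring bonds began from C1-N2 at 1.33 Å at the reactant end of the path and N6-C3 at 1.33 Å.

Next I want bond orders. The charges are IAO charges and the bond orders are of Wiberg's kind, in the IAO basis, at B3LYP-D3(BJ)/def2-SVP. For the new bonds, C1-C9 has made 23% of its change in bond order at the transition state, and C3-C4 has made 23% of its change in bond order. For the ring bonds, C1-N2 has made 15% of its change in bond order, and N6-C3 has made 15% of its change in bond order.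

Now each pair along the whole path. Along the path C3-C4 and C1-C9 change together. Along the path C1-N2 and N6-C3 change together.

Where on the path does the saddle point lie? The transition state is early, and the four forming and breaking bonds have made 19% of their change in bond order on average at the transition state. I note the overall shape as well: the path runs in two stages through a single transition state, with no minimum between them.

I follow the electrons now. Partner B has given up 0.04 e of charge at the transition state, and partner A has taken up 0.04 e of charge at the transition state. The frontier orbitals come next: the gap from the HOMO of partner A to the LUMO of partner B at B3LYP-D3(BJ)/def2-SVP, 8.0 eV, is larger than the gap from the HOMO of partner B to the LUMO of partner A at B3LYP-D3(BJ)/def2-SVP, 4.2 eV.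

Time for energies. Here the level is B3LYP-D3(BJ)/def2-TZVP//B3LYP-D3(BJ)/def2-SVP in the gas phase, energies are told in electronic energy and a barrier is measured from the complex of the two partners, save where something else is named. What does it cost to bend each partner into shape? The electronic distortion energy of partner B at B3LYP-D3(BJ)/def2-SVP in the gas phase, 13.0 kcal/mol, is smaller than that of partner A, 20.1 kcal/mol. Once bent, the two partners meet with an electronic interaction energy of -13.7 kcal/mol between the two distorted partners at the transition state at B3LYP-D3(BJ)/def2-SVP in the gas phase.

How high is the climb from the complex? The calculation gives a barrier of 27.9 kcal/mol at B3LYP-D3(BJ)/def2-TZVP//B3LYP-D3(BJ)/def2-SVP in the gas phase, in electronic energy, above the complex of the two partners. Where does the step end? It closes with a -102.1 kcal/mol reaction energy at B3LYP-D3(BJ)/def2-TZVP//B3LYP-D3(BJ)/def2-SVP in the gas phase, in electronic energy, between the minima at the two ends of the path.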